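`CC(=O)[N-:6][N+:1](C)=[CH2:5].COC(=O)O[CH:8]=[CH2:2]>>COC(=O)O[C@H:8]1[CH2:5][N:1](C)[N:6](C(C)=O)[CH2:2]1`

`CC(=O)[N-:6][N+:1](C)=[CH2:5].C1CC1[CH:8]=[CH2:2]>>CC(=O)[N:6]1[N:1](C)[CH2:5][C@@H:8](C2CC2)[CH2:2]1`

The two reactions shown share their class: either one, taken from left to right as drawn, is a 1,3-dipolar cycloaddition of an azomethine imine to an alkene.

The single change between the two structures is one group: a methoxycarbonyloxy group in the methoxycarbonyloxy member, a cyclopropyl group in the cyclopropyl member. On the left-hand side of each member stand two molecules. One is the azomethine imine, with the chain C5, N1, N6: a methylene carbon C5 double-bonded to N1, which carries a methyl group and a positive formal charge, and N6, which carries an acetyl group and a negative formal charge. The other is an alkene whose carbons are C8 and C2, with C2 as its bare methylene end. On the right-hand side of each member stands a single molecule, built on a five-membered ring of C8, C5, N1, N6 and C2.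

Two bonds are new on the right-hand side: C5-C8 forms and N6-C2 forms. C5-N1 drops to a single bond, C8-C2 drops to a single bond, and the formal charges on N1 and N6 are gone. The changed group stands directly on C8 on both sides, an atom whose bonds change. It is joined to C8 through an oxygen in the methoxycarbonyloxy member and through a ring carbon in the cyclopropyl member.

The reaction energies compared come from the single level B3LYP-D3(BJ)/def2-SVP, for the gas phase; the four numbers rest on the structures optimised at B3LYP-D3(BJ)/def2-SVP, on which the harmonic frequencies are computed at the same level; lower means further towards the negative; at 1.0 kcal/mol or less apart, two reaction energies are too close to call; either member's reaction energy is a difference between the separate, relaxed molecules of the two sides: right-hand side less left-hand side; in the free energies the temperature is 298.15 K and each molecule is an ideal gas at 1 atm; where two molecules become one, the free motion of two is traded for vibration in one, and the entropy so lost puts the reaction energy in free energy above the electronic one. In electronic energy, -48.6 kcal/mol is computed as the reaction energy of the methoxycarbonyloxy member, -46.3 kcal/mol as that of the cyclopropyl member: a difference of 2.3 kcal/mol, and the methoxycarbonyloxy member lies lower. Taken in free energy, the reaction energy is -29.9 kcal/mol in the methoxycarbonyloxy member's case and -28.0 kcal/mol in the cyclopropyl member's; the two differ by 1.9 kcal/mol, with the methoxycarbonyloxy member the lower. The difference, the cyclopropyl member's reaction energy less the methoxycarbonyloxy member's, is what a formal exchange would cost or give: the cyclopropyl member's reaction forwards together with the methoxycarbonyloxy member's backwards. The methoxycarbonyloxy member's reaction energy shifts by +18.7 kcal/mol between electronic energy and free energy; the cyclopropyl member's shifts by +18.3 kcal/mol; with its sign, the difference is +2.3 kcal/mol before and +1.9 kcal/mol after the change, 0.4 kcal/mol apart. The count for this class covers 288 pairs built from 303 reactions: a reaction energy shifts by 18.9 kcal/mol in the median, a difference by 0.5 kcal/mol (sizes only); eight in ten differences change by 0.9 kcal/mol at most; of 200 pairs with a lower member in electronic energy, that member is still the lower in free energy in 175, the other one in none, and the call is too close in 25; the pairs counted for the class include this pair. In the case of one more pair from this class, carry the difference in electronic energy over unchanged; eight times out of ten the difference in free energy lies within 0.9 kcal/mol of that; the ranking is kept in 175 of 200 ranked pairs; single reaction energies are shifted at least twice as much, 18.9 kcal/mol against 0.5 kcal/mol in the median; agreement between the two settings is counted; the accuracy of the harmonic treatment is a separate matter. For this pair the rule is off by 0.4 kcal/mol, a miss within the 0.9 kcal/mol that covers eight pairs in ten; in electronic energy as in free energy, the lower reaction energy belongs to the methoxycarbonyloxy member.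

How often such an estimate holds was counted on some computed cases of the class; for further cases it may hold less often.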